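`C[Si](C)(C)[N:9]=[N+:1]=[N-:4].O=C(C(F)(F)F)[CH:6]=[CH2:3]`

What does the exchange of an allyl group for a trifluoroacetyl group on C6 do to the barrier and the transition state of the addition of `C[Si](C)(C)N=[N+]=[N-]` to a terminal double bond?

Both reactions share the same partner, `C[Si](C)(C)[N:9]=[N+:1]=[N-:4]`, with its chain of three nitrogens N9, N1 and N4, and both share the same pattern of bonds: N9 joins C3, N4 joins C6, and a ring of five atoms closes. C3 is the methylene end of the double bond in each alkene, and C6 is the carbon that carries the substituent. The two alkenes are `O=C(C(F)(F)F)[CH:6]=[CH2:3]`, with the trifluoroacetyl group on C6, and `C=CC[CH:6]=[CH2:3]`, with the allyl group on C6. The trifluoroacetyl reaction as drawn is `C[Si](C)(C)[N:9]=[N+:1]=[N-:4].O=C(C(F)(F)F)[CH:6]=[CH2:3]>>C[Si](C)(C)[N:9]1[N:1]=[N:4][C@H:6](C(=O)C(F)(F)F)[CH2:3]1`. Two bonds form, N9-C3 and N4-C6, while C3-C6 drops to a single bond and N9-N1 drops to a single bond. The one change sits directly on C6, an atom that gains a bond, and next to C3, the other carbon that gains one.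

Three things are open. How high is the barrier in each member? What do N4-C6, at the substituted carbon, and N9-C3, at the methylene end, look like at each transition state? Where does each reaction end?

Take the barrier. The setting, unless another is named: electronic energy, ωB97M-V/def2-TZVP//B3LYP-D3(BJ)/def2-SVP, the gas phase, with a barrier measured from the separated molecules. In the calculation, from the allyl member to the trifluoroacetyl member the barrier in electronic energy above the separated molecules at ωB97M-V/def2-TZVP//B3LYP-D3(BJ)/def2-SVP in the gas phase goes down by 6.9 kcal/mol, from 21.4 kcal/mol to 14.5 kcal/mol.

Now the transition states, each with its ring of five reacting atoms. Bond orders are Wiberg bond orders in the IAO basis, at B3LYP-D3(BJ)/def2-SVP. The varied group stands on C6. The bond to ask about next is N4-C6: how long is it in each member, and how far has it come? N4-C6 at the transition state of the allyl member, 2.13 Å, is shorter than that bond at the transition state of the trifluoroacetyl member, 2.35 Å, and the share of its change in bond order that N4-C6 has made at the transition state of the allyl member, 38%, is larger than that at the transition state of the trifluoroacetyl member, 27%. What of the other new bond, N9-C3, at the carbon that carries no substituent? N9-C3 at the transition state of the trifluoroacetyl member, 1.90 Å, is shorter than that bond at the transition state of the allyl member, 2.11 Å, and the share of its change in bond order that N9-C3 has made at the transition state of the trifluoroacetyl member, 51%, is larger than that at the transition state of the allyl member, 38%.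

How do the two new bonds stand within each member? For the trifluoroacetyl member, N9-C3 at the transition state of the trifluoroacetyl member, 1.90 Å, is shorter than N4-C6, 2.35 Å, and at the transition state of the trifluoroacetyl member, N9-C3 is further along than N4-C6. For the allyl member, N9-C3 at the transition state of the allyl member, 2.11 Å, and N4-C6, 2.13 Å, are about the same.

Where on the path do these saddle points stand? The transition state is early in both members. And where does each reaction end? Here the calculation has it that the reaction energy in electronic energy between the separate, relaxed molecules of the two sides at ωB97M-V/def2-TZVP//B3LYP-D3(BJ)/def2-SVP in the gas phase for the allyl member, -26.0 kcal/mol, is lower than that for the trifluoroacetyl member, -20.7 kcal/mol. Computed alongside, the barrier in electronic energy above the separated molecules at B3LYP-D3(BJ)/def2-SVP in the gas phase for the allyl member, 15.1 kcal/mol, is higher than that for the trifluoroacetyl member, 8.6 kcal/mol.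

Does the N9-C3 distance at the transition state go along with the barrier in this pair?

In this pair the lower barrier in electronic energy above the separated molecules at ωB97M-V/def2-TZVP//B3LYP-D3(BJ)/def2-SVP in the gas phase goes with the shorter N9-C3 distance at the transition state.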